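Here is the step on the board, colleagues: `CO[C:3]1=[N:9][C@H:8](c2cccc(C(F)(F)F)c2)[CH2:6]1>>CO[C:3](/[N:9]=[CH:8]/c1cccc(C(F)(F)F)c1)=[CH2:6]`. Let us read the drawing slowly. A methoxy group sits on C3, and C3 is double-bonded to N9. C8 bears one hydrogen and an aryl ring with a trifluoromethyl group on it. C6 is a methylene joining C3 and C8. The reactant is a four-membered ring.

The step drawn here, read from left to right, is a four-electron ring opening of a 1-azetine. As drawn, C6-C8 breaks. C3-N9 drops to a single bond. C6-C3 rises to a double bond, and N9-C8 rises to a double bond.

That leaves us with several open questions. How far has C6-C8 stretched at the saddle point? Where do C6-C3, N9-C8 and C3-N9 stand at that moment? Which end of the breaking bond takes up electrons as the ring opens, C6 or C8? And how high is the climb, and where does the step end?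

We begin with the length of the breaking bond. The optimised structures give C6-C8 at 1.57 Å at the reactant end of the path and C6-C8 at 2.16 Å at the transition state. Now we need a measure of bonding. By bond order is meant the Wiberg bond order in the IAO basis, by charge the IAO charge, at B3LYP-D3(BJ)/def2-SVP. C6-C8 has covered 48% of the way to its product bond order at the transition state, with C6-C8 with a bond order of 0.53. Around the ring we read C6-C3 with a bond order of 1.26, N9-C8 with a bond order of 1.26 and C3-N9 with a bond order of 1.48. This is a central transition state, and along the path the bonds change in one stage.

Next we look at the two ends of the breaking bond, taking each atom in turn. The methylene end shows -0.29 e on C6 at the reactant end of the path and -0.39 e on C6 at the transition state. The end bearing the aryl ring shows 0.02 e on C8 at the reactant end of the path and 0.05 e on C8 at the transition state.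

That brings us to the climb, and for that we need energies. Energies are given in electronic energy at ωB97M-V/def2-TZVP//B3LYP-D3(BJ)/def2-SVP in the gas phase, unless something else is named, and a barrier is counted from the reactant at its lowest located minimum. Passing the saddle point costs a 34.4 kcal/mol barrier in electronic energy above the reactant at its lowest located minimum at ωB97M-V/def2-TZVP//B3LYP-D3(BJ)/def2-SVP in the gas phase. The end of the step comes with a 1.6 kcal/mol reaction energy in electronic energy between the separate, relaxed molecules of the two sides at ωB97M-V/def2-TZVP//B3LYP-D3(BJ)/def2-SVP in the gas phase.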